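How high is the barrier of this step, and can one saddle point carry several numbers?

Start with the drawing: `C=C/[CH:6]=[N+:2](/C)[O-:3].CCOC[C:7]#[CH:8]>>C=C[C@H:6]1[N:2](C)[O:3][CH:8]=[C:7]1COCC`. C6 carries a vinyl group and is double-bonded to N2, which holds a methyl group and O3. In the other molecule, C7 bears the methylene group of the ethoxymethyl chain, and C8 is the terminal alkyne carbon. C7 and C8 are joined by a triple bond. C6-C7 forms and O3-C8 forms, so a five-membered ring closes with C6, N2, O3, C8 and C7 in it. C6-N2 drops to a single bond, and C7-C8 stands as a double bond in the product.

The step drawn here, read from left to right, is a 1,3-dipolar cycloaddition of a nitrone to an alkyne.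

The forecaster reasoned that the vinyl group would conjugate with the dipole and that this conjugation would be lost at C6. It expected that loss to make this nitrone slightly less reactive. The forecaster judged that the ether oxygen would have only a weak effect on the triple bond. It reasoned that this regiochemistry would be the less favoured one. The forecaster concluded that both effects would push the barrier up. The forecaster reasoned that two new sigma bonds would replace pi bonds and that the step would be strongly downhill. It expected the lost conjugation to temper that release.

Now to the numbers, and to what each one counts. Unless something else is named, barriers are counted from the separated molecules and given in electronic energy, in the gas phase, at ωB97M-V/def2-TZVP//B3LYP-D3(BJ)/def2-SVP.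

The calculation gives a 13.4 kcal/mol barrier in electronic energy above the separated molecules at ωB97M-V/def2-TZVP//B3LYP-D3(BJ)/def2-SVP in the gas phase. On the height of this climb, the blind forecast of 16.0 kcal/mol for the barrier in electronic energy above the separated molecules at ωB97M-V/def2-TZVP//B3LYP-D3(BJ)/def2-SVP in the gas phase lies 2.6 kcal/mol over the calculated value.

Now we add terms one at a time. Zero-point energy is the vibrational energy that a molecule keeps even in its lowest state. Including it yields a 14.6 kcal/mol barrier in electronic energy with zero-point energy above the separated molecules at ωB97M-V/def2-TZVP//B3LYP-D3(BJ)/def2-SVP in the gas phase. Going from electronic energy to electronic energy with zero-point energy at B3LYP-D3(BJ)/def2-SVP in the gas phase raises the barrier, counted from the separated molecules, by 1.2 kcal/mol.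

Enthalpy is the next kind, with a 14.0 kcal/mol barrier in enthalpy above the separated molecules at ωB97M-V/def2-TZVP//B3LYP-D3(BJ)/def2-SVP in the gas phase. Going from electronic energy to enthalpy at B3LYP-D3(BJ)/def2-SVP in the gas phase moves the barrier, counted from the separated molecules, by 0.6 kcal/mol: the two values count as about the same.

Free energy comes next, and there the saddle point stands at a 27.4 kcal/mol barrier in free energy (harmonic, 1 atm) above the separated molecules at ωB97M-V/def2-TZVP//B3LYP-D3(BJ)/def2-SVP in the gas phase. Going from electronic energy to free energy (harmonic, 1 atm) at B3LYP-D3(BJ)/def2-SVP in the gas phase raises the barrier, counted from the separated molecules, by 14.0 kcal/mol.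

The low modes can be treated another way, which brings a 28.4 kcal/mol barrier in free energy (low modes after Grimme, 1 atm) above the separated molecules at ωB97M-V/def2-TZVP//B3LYP-D3(BJ)/def2-SVP in the gas phase. The standard state can be changed as well. The harmonic treatment then has a 25.5 kcal/mol barrier in free energy (harmonic, 1 M) above the separated molecules at ωB97M-V/def2-TZVP//B3LYP-D3(BJ)/def2-SVP in the gas phase. The low-mode treatment has a 26.5 kcal/mol barrier in free energy (low modes after Grimme, 1 M) above the separated molecules at ωB97M-V/def2-TZVP//B3LYP-D3(BJ)/def2-SVP in the gas phase.

Where does the step lead? The path ends with a reaction energy of -40.0 kcal/mol in electronic energy between the minima at the two ends of the path at ωB97M-V/def2-TZVP//B3LYP-D3(BJ)/def2-SVP in the gas phase. The geometry method has a reaction energy of -35.9 kcal/mol in electronic energy between the minima at the two ends of the path at B3LYP-D3(BJ)/def2-SVP in the gas phase. The relaxed molecules give a reaction energy of -46.4 kcal/mol in electronic energy between the separate, relaxed molecules of the two sides at ωB97M-V/def2-TZVP//B3LYP-D3(BJ)/def2-SVP in the gas phase. The blind forecast of -42.0 kcal/mol for the reaction energy in electronic energy between the separate, relaxed molecules of the two sides at ωB97M-V/def2-TZVP//B3LYP-D3(BJ)/def2-SVP in the gas phase lies 4.4 kcal/mol over the calculated value.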